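`C=C/[CH:8]=[N+:2](\C)[CH2-:5].C[C:3]#[CH:4]`

Which of the two new bonds answers when the group on C8 changes, and by how much?

Notes on the pair. Vinyl member: `C=C/C=[N+](/[CH2-])C` with the alkyne `C#CC`, giving `C=C[C@H]1C(C)=CCN1C`. Cyano member: `[CH2-]/[N+](C)=C/C#N` with the same alkyne, giving `CC1=CCN(C)[C@H]1C#N`. Atom labels for the vinyl case: `C=C/[CH:8]=[N+:2](\C)[CH2-:5].C[C:3]#[CH:4]>>C=C[C@@H:8]1[N:2](C)[CH2:5][CH:4]=[C:3]1C`. The cyano case uses the same numbers: `C/[N+:2]([CH2-:5])=[CH:8]\C#N.C[C:3]#[CH:4]>>C[N:2]1[CH2:5][CH:4]=[C:3](C)[C@@H:8]1C#N`. In both, C8-C3 and C5-C4 form, C8-N2 drops from a double to a single bond, and C3-C4, drawn triple in the alkyne, is drawn double in the product, where C8, N2, C5, C4 and C3 make up the ring. The varied group stands directly on C8, an atom that gains a bond. C5, which gains the other bond, sits on the opposite side of N2 and carries two hydrogens. C3 bears the methyl group, C4 a hydrogen. Everything else in the two reactions is identical.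

Open points: how far does the barrier move between the members? Does the distance at C8-C3 differ? Does C5-C4, two bonds away from C8 through N2, register the change at all?

Energies now: unless something else is named, an energy here is an electronic energy at ωB97M-V/def2-TZVP on geometries from B3LYP-D3(BJ)/def2-SVP in the gas phase, and a barrier is counted from the separated molecules. In the calculation, going from the cyano member to the vinyl member lowers the barrier in electronic energy above the separated molecules at ωB97M-V/def2-TZVP//B3LYP-D3(BJ)/def2-SVP in the gas phase by 1.5 kcal/mol, from 3.3 kcal/mol to 1.8 kcal/mol.

On to the transition states, one bond at a time. For anything on bond progress below, the bond orders are of Wiberg's kind, in the IAO basis, at B3LYP-D3(BJ)/def2-SVP. The group sits on C8. The next bond to ask about is C8-C3. In the optimised structures, C8-C3 at the transition state of the vinyl member, 2.61 Å, is longer than that bond at the transition state of the cyano member, 2.52 Å. Then C5-C4, the bond at the other end of the forming ring, set against C8-C3 inside each member. Inside the vinyl member, C5-C4 at the transition state of the vinyl member, 2.33 Å, is shorter than C8-C3, 2.61 Å; inside the cyano member, C5-C4 at the transition state of the cyano member, 2.32 Å, is shorter than C8-C3, 2.52 Å. Side by side, the two members are about the same in the C5-C4 distance, the share of its change in bond order that C8-C3 has made and the share of its change in bond order that C5-C4 has made, all at the transition state. Position on the path: the transition state is early in both members.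

Then the end of the step, the closed ring of five atoms: the reaction energy in electronic energy between the separate, relaxed molecules of the two sides at ωB97M-V/def2-TZVP//B3LYP-D3(BJ)/def2-SVP in the gas phase for the vinyl member, -82.6 kcal/mol, is lower than that for the cyano member, -77.0 kcal/mol. Back to the barriers, on the method used for the geometries: the barrier in electronic energy above the separated molecules at B3LYP-D3(BJ)/def2-SVP in the gas phase for the vinyl member, -0.5 kcal/mol, is lower than that for the cyano member, 0.6 kcal/mol.

Does the barrier go along with the C8-C3 distance at the transition state?

In this pair the lower barrier in electronic energy above the separated molecules at ωB97M-V/def2-TZVP//B3LYP-D3(BJ)/def2-SVP in the gas phase goes with the longer C8-C3 distance at the transition state.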